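At the reactant end of the path stands `C#C[CH:6](O)[C-:5]=[NH2+:8]`. C6 is a carbon with four single bonds: one to an ethynyl group, one to a hydroxyl group, one to the hydrogen H6 and one to C5. C5 is drawn with a negative formal charge and a double bond to N8. N8 carries two hydrogens and the positive formal charge.

The product end is `C#C/[C:6](O)=[CH:5]/[NH2:8]`. There the former H6 sits on C5, the two formal charges are gone, and N8 is a plain amino nitrogen. Reading one drawing against the other gives the list of changes. C6-H6 breaks. C5-H6 forms. C6-C5 rises to a double bond, and N8-C5 drops to a single bond.

The hydrogen moves from one carbon to its direct neighbour. The reacting atoms C5, C6 and H6 therefore make a ring of three atoms at the transition state.

Three things are open. How does the path run between its two ends? Where on it does the transition state lie? How high is the climb?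

The run of the path comes before the numbers. The calculation finds that the path has a single stage.

Two conventions are needed for what comes next. Throughout, energies are given in electronic energy at B3LYP-D3(BJ)/def2-SVP in the gas phase, unless something else is named, and a barrier is counted from the minimum at the reactant end of the path. Also, by bond order is meant the Wiberg bond order in the IAO basis.

Where does H6 stand between its two carbons near the top of the climb? The two distances from H6, and the two bond orders that go with them, are the things to look at. The calculation gives that at 49% of the stretch of the path in which the bonds change the electronic energy at B3LYP-D3(BJ)/def2-SVP in the gas phase is 21.0 kcal/mol above the minimum at the reactant end of the path, with C5-H6 at 1.38 Å (bond order 0.37), C6-H6 at 1.31 Å (0.48).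

Is this point close to the transition state? According to the calculation, the transition state comes at 52% of the stretch of the path in which the bonds change. On the matter of its position, judged by how far the bond changes have come, the transition state is central.

Where along the stretch does each of the two bonds to H6 reach its midpoint? For the bond that is given up, the calculation finds that C6-H6 is half changed at 52% of the stretch of the path in which the bonds change. For the new bond, it finds that C5-H6 is half changed at 56% of that stretch.

How high is the top? The calculation gives a barrier of 21.2 kcal/mol in electronic energy above the minimum at the reactant end of the path at B3LYP-D3(BJ)/def2-SVP in the gas phase. With the second functional on the same geometries, it gives a barrier of 23.9 kcal/mol in electronic energy above the minimum at the reactant end of the path at ωB97M-V/def2-TZVP//B3LYP-D3(BJ)/def2-SVP in the gas phase.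

What is left is the side of the path beyond the top. The place to look is again H6, now with attention to its distance from C5 and to what remains of its tie to C6. The calculation gives that at 78% of the stretch of the path in which the bonds change the electronic energy at B3LYP-D3(BJ)/def2-SVP in the gas phase is 8.6 kcal/mol above the minimum at the reactant end of the path, with C5-H6 at 1.19 Å (bond order 0.76), C6-H6 at 1.60 Å (0.14).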